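What can be read off the drawings before any number is asked for? The first partner, `O=C1C=C(Cl)C(=O)[CH:2]=[CH:3]1`, is a six-membered ring with two carbonyl groups. C2 and C3 are joined by a double bond, each carries one hydrogen, and each sits next to one of the carbonyl carbons. The chlorine stands on the other double bond of the ring, away from the reacting atoms. The second partner, `FC(F)(F)[C:6](=[O:8])[O:1][OH:9]`, has a trifluoromethyl group on C6. C6 is double-bonded to O8 and single-bonded to O1, O1 is bonded to O9, and O9 carries H9. In the products `O=C1C=C(Cl)C(=O)[C@H:2]2[C@@H:3]1[O:9]2` and `FC(F)(F)[C:6]([OH:8])=[O:1]`, O9 bridges C2 and C3 in a three-membered ring, and the former H9 sits on O8. So C3-O9 forms, C2-O9 forms, H9-O8 forms, O9-H9 breaks and O9-O1 breaks.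

What would one expect from this alone? The forecaster reasoned that the two carbonyl groups leave the double bond depleted, so that it should resist the attack of O9. It thought that the trifluoromethyl group should weaken the oxygen-oxygen bond and improve the departing fragment, which would pull the barrier back down. The forecaster expected the oxygen transfer to carbon to come ahead of the proton shift, since H9 should move only once O1 begins to carry negative charge. The forecaster judged that the oxygen-oxygen bond would have to stretch a good deal, and it expected a transition state in the middle of the path. It pictured a path that would run in two stages, oxygen transfer and then proton shift.

Before the path can be walked, two conventions have to be known. On energies: unless something else is named, an energy here is an electronic energy at B3LYP-D3(BJ)/def2-SVP in the gas phase, and a barrier is counted from the complex of the two partners. On bonding: bond orders are Wiberg bond orders in the IAO basis.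

Where do the five changing bonds stand at the reactant end of the stretch? The things to look at are the two distances from O9 to the ring carbons, the peroxide link, and the proton between its two oxygens: 2% into the stretch of the path in which the bonds change, the electronic energy at B3LYP-D3(BJ)/def2-SVP in the gas phase stands at 10.3 kcal/mol above the complex of the two partners; C3-O9 is 2.41 Å long (bond order 0.05), C2-O9 is 2.42 Å long (0.05), H9-O8 is 1.73 Å long (0.10), O9-H9 is 0.99 Å long (0.75), O9-O1 is 1.47 Å long (0.92).

What has to be known next is where the top of the path lies. In the calculation, the transition state comes at 46% of the stretch of the path in which the bonds change. The point to inspect is then the one just beyond the top, with the same five bonds in view: 50% into the stretch of the path in which the bonds change, the electronic energy at B3LYP-D3(BJ)/def2-SVP in the gas phase stands at 22.0 kcal/mol above the complex of the two partners; C3-O9 is 1.96 Å long (bond order 0.39), C2-O9 is 1.98 Å long (0.38), H9-O8 is 1.57 Å long (0.19), O9-H9 is 1.03 Å long (0.67), O9-O1 is 1.91 Å long (0.43).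

Do the two bonds from O9 to the ring go separately or as a pair? The computed path says that along the path C3-O9 and C2-O9 change together. And the proton's two bonds? Likewise, along the path H9-O8 and O9-H9 change together. How does the peroxide link relate to the proton? Here along the path H9-O8 lags behind O9-O1.

How high is the top? The optimised saddle point gives a barrier of 22.2 kcal/mol in electronic energy above the complex of the two partners at B3LYP-D3(BJ)/def2-SVP in the gas phase. A sceptic asks whether a second method gives the same height on the same geometry; it yields a barrier of 31.6 kcal/mol in electronic energy above the complex of the two partners at ωB97M-V/def2-TZVP//B3LYP-D3(BJ)/def2-SVP in the gas phase.

Now the forecast can be checked item by item. On the height, the blind forecast of 22.0 kcal/mol for the barrier in electronic energy above the complex of the two partners at B3LYP-D3(BJ)/def2-SVP in the gas phase was 0.2 kcal/mol too low, which counts as a hit. As to the sequence, the blind forecast that C2-O9 would change before H9-O8 along the path has the numbers leaning in its favour: they put C2-O9 ahead, though not by enough on every measure for a firm call. The forecast that the transition state would be central does not hold: judged by how far the bond changes have come, the transition state is early. Concerning the number of stages, the forecast that the path would run in two stages does not hold: the path runs in one stage.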